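`CC(=O)[C:1]#[N+:8][O-:4].CO[C@@H](C)[CH:3]=[O:7]`

An acetyl group sits on C1 of one molecule, and a hydrogen and a branched carbon sit on C3 of the other, as the reaction shows: `CC(=O)[C:1]#[N+:8][O-:4].CO[C@@H](C)[CH:3]=[O:7]>>CO[C@@H](C)[C@H:3]1[O:4][N:8]=[C:1](C(C)=O)[O:7]1`. As drawn, from left to right, this step is a 1,3-dipolar cycloaddition of a nitrile oxide to a carbonyl group.

What does each molecule bring? In the nitrile oxide, C1 is joined to N8 by a triple bond, and N8 is bonded to O4. N8 carries a formal positive charge and O4 a formal negative charge. The carbonyl carbon of the acetyl group is bonded directly to C1, and its own carbon-oxygen double bond is not among the bonds that change.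

The other molecule is an aldehyde. C3 is doubly bonded to O7 and carries one hydrogen. The carbon next to C3 is a stereocentre, and it bears a methoxy group, a methyl group and a hydrogen.

Which bonds change? Two bonds form, C1-O7 and O4-C3. The carbon end of the nitrile oxide thus takes the carbonyl oxygen, and its oxygen end takes the carbonyl carbon. O7-C3 drops to a single bond. C1-N8, a triple bond as drawn in the nitrile oxide, is a double bond in the product.

What is new in the product? A new ring runs from C3 through O4, N8, C1 and O7 back to C3, and the formal charges on N8 and O4 are gone. C3 now bears two ring oxygens, its hydrogen and the side chain, and it is drawn as a new stereocentre. C1 bears O7, the acetyl group and the double bond to N8. The acetyl group and the stereocentre beside C3 appear in the product as they do in the reactants.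

On geometries from B3LYP-D3(BJ)/def2-SVP throughout: electronic energies in the gas phase, with barriers from the separated molecules. The barrier of this step: 7.9 kcal/mol at B3LYP-D3(BJ)/def2-SVP; 11.0 kcal/mol at B3LYP-D3(BJ)/def2-TZVP; the move, +3.1 kcal/mol. The class's own record, 47 steps computed alike: a median move of +2.7 kcal/mol, eight of ten from +1.5 kcal/mol to +3.6 kcal/mol: this step lies inside that span. The barrier at B3LYP-D3(BJ)/def2-SVP with the class's median added came within 1.2 kcal/mol of the barrier at B3LYP-D3(BJ)/def2-TZVP in eight of ten or more of these steps: allow for as much on a next step of the class. This step's own sum, 10.6 kcal/mol, misses its barrier at B3LYP-D3(BJ)/def2-TZVP by 0.4 kcal/mol: within the allowance; without the median added the miss is 3.1 kcal/mol; this step is itself among the 47 steps counted.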